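`CO[C:2]1=[CH:3][C:5](=O)[C@@H:6]1C1CC1`

Which of the bonds C5-C6, C5-C3, C2-C6 and C3-C2 are made, and which are broken, in `CO[C:2]1=[CH:3][C:5](=O)[C@@H:6]1C1CC1>>CO/[C:2]([CH:3]=[C:5]=O)=[CH:6]\C1CC1`? As drawn, from left to right, this step is an electrocyclic ring opening of a cyclobutenone to a vinylketene.

What does the reactant hold at its reacting atoms? It is a four-membered ring of the carbons C2, C3, C5 and C6, with C6 bonded to both C2 and C5. C2 bears a methoxy group and is double-bonded to C3, which carries one hydrogen. C5 is a carbonyl carbon, with its oxygen outside the ring. C6 is a saturated stereocentre, and it carries one hydrogen and a cyclopropyl group.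

Which bond breaks, and does any new one form between atoms that were apart? C5-C6 breaks, and it is the one bond that does. No bond forms between previously unbonded atoms, and the four carbons remain linked as an open chain running C5, C3, C2, C6.

What becomes of the other three bonds? C5-C3 rises to a double bond. C2-C6 rises to a double bond. C3-C2 drops to a single bond.

What is new in the product? Its chain ends at C5 in a ketene unit, with C5 double-bonded to both C3 and its oxygen. At the far end, C6 is an alkene carbon and the stereocentre has gone. As drawn, the methoxy group on C2 and the cyclopropyl group on C6 stand cis across C2-C6.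

On geometries from B3LYP-D3(BJ)/def2-SVP throughout: electronic energies in the gas phase, with barriers from the reactant at its lowest located minimum. Between B3LYP-D3(BJ)/def2-SVP and B3LYP-D3(BJ)/def2-TZVP this step's barrier moves by -1.8 kcal/mol: from 23.8 kcal/mol to 22.0 kcal/mol. That move has a median of -1.3 kcal/mol in its class (578 steps computed alike) and runs from -2.1 kcal/mol to -0.7 kcal/mol in eight of ten: this step lies inside that span. What to allow for on a next step of this class computed alike: 0.8 kcal/mol around the barrier at B3LYP-D3(BJ)/def2-SVP with the class's median added, as in eight of ten or more of these steps. For this step the sum is 22.5 kcal/mol and the barrier at B3LYP-D3(BJ)/def2-TZVP 22.0 kcal/mol: 0.5 kcal/mol apart, within the allowance.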